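Note to self, starting from the drawing: `FC(F)(F)[C:6]([CH:8]=[C:9]=[O:4])=[O:3].[CH2:1]=[O:5]>>FC(F)(F)[C:6]1=[CH:8][C:9](=[O:4])[O:5][CH2:1][O:3]1`. The trifluoromethyl member carries that group on C6. The 2-fluorophenyl member starts from `[O:4]=[C:9]=[CH:8][C:6](=[O:3])c1ccccc1F`, with its ring on the same atom. Formaldehyde, `[CH2:1]=[O:5]`, is the partner in both. Two bonds form, O3-C1 and C9-O5. C6 stands on neither of them. It is bonded to O3, one end of the new O3-C1 bond, and it sits two bonds away from C9 through C8. The product `[O:4]=[C:9]1[CH:8]=[C:6](C(F)(F)F)[O:3][CH2:1][O:5]1` is a six-membered ring. Going round the drawn ring, C6-C8 rises to a double bond, O3-C6 drops to a single bond, C8-C9 drops to a single bond and C1-O5 drops to a single bond.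

What should one change on C6 do? The forecaster pictured the oxygen of formaldehyde feeding its lone pair into a low empty orbital centred on C9. It reasoned that the barrier would hang mainly on how electrophilic C9 would be and how low that orbital would sit. The forecaster argued that the trifluoromethyl group would pull density out of the carbonyl and the ketene, and that this would make C9 a more eager electrophile. It thought the 2-fluorophenyl ring would donate into the carbonyl, and it expected that donation to raise the empty orbital and spread the deficiency away from C9. The forecaster concluded that the trifluoromethyl member would have the lower barrier, and it guessed a size for the gap as well.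

What follows is electronic energy at ωB97M-V/def2-TZVP on geometries from B3LYP-D3(BJ)/def2-SVP in the gas phase wherever nothing else is named, with each barrier counted from the separated molecules. The blind forecast that the trifluoromethyl member would have the lower barrier holds: the barrier in electronic energy above the separated molecules at ωB97M-V/def2-TZVP//B3LYP-D3(BJ)/def2-SVP in the gas phase for the 2-fluorophenyl member, 4.4 kcal/mol, is higher than that for the trifluoromethyl member, 2.3 kcal/mol. Concerning the size of the gap, the blind forecast of 2.5 kcal/mol for the gap by which the trifluoromethyl member would lie below the other, both barriers taken in electronic energy above the separated molecules at ωB97M-V/def2-TZVP//B3LYP-D3(BJ)/def2-SVP in the gas phase, came out 0.4 kcal/mol too large, which counts as a hit. For the one change on C6, the barrier in electronic energy above the separated molecules at ωB97M-V/def2-TZVP//B3LYP-D3(BJ)/def2-SVP in the gas phase of the 2-fluorophenyl member lies 2.1 kcal/mol above that of the trifluoromethyl member.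

Now the saddle point of each member, bond by bond. Bond orders are Wiberg bond orders in the IAO basis, at B3LYP-D3(BJ)/def2-SVP. Position on the path comes straight away: the transition state is early in both members. The change sits on C6, next to O3. The bond to ask about next is O3-C1, then C9-O5. The two members are about the same in the mean share of their change in bond order that the two forming bonds have made, the share of its change in bond order that O3-C1 has made and the share of its change in bond order that C9-O5 has made, all at the transition state.

How evenly do the two bonds move in each member? The synchronicity at the transition state of the trifluoromethyl member, 0.85, is smaller than that at the transition state of the 2-fluorophenyl member, 0.97.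

For the end of the step, the reaction energy in electronic energy between the separate, relaxed molecules of the two sides at ωB97M-V/def2-TZVP//B3LYP-D3(BJ)/def2-SVP in the gas phase for the trifluoromethyl member, -34.1 kcal/mol, and that for the 2-fluorophenyl member, -34.3 kcal/mol, are about the same.

One more look at the two barriers, on the geometry's own footing: the barrier in electronic energy above the separated molecules at B3LYP-D3(BJ)/def2-SVP in the gas phase for the trifluoromethyl member, -3.1 kcal/mol, is lower than that for the 2-fluorophenyl member, -1.1 kcal/mol.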